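`CCOC(=O)[CH2:1]/[CH:2]=[CH:6]\[CH:3]=[CH:5]/[CH:11]=[CH2:9]>>CCOC(=O)/[CH:1]=[CH:2]/[CH:6]=[CH:3]\[CH:5]=[CH:11]/[CH3:9]`

`C1CC([CH2:1]/[CH:2]=[CH:6]\[CH:3]=[CH:5]/[CH:11]=[CH2:9])C1>>C1CC(/[CH:1]=[CH:2]/[CH:6]=[CH:3]\[CH:5]=[CH:11]/[CH3:9])C1`

As drawn, from left to right, either reaction is a [1,7]-sigmatropic hydrogen shift.

The single change between the two structures is the group on C1: an ethyl ester group, joined through its carbonyl carbon, in the ethoxycarbonyl member, and a cyclobutyl group in the cyclobutyl member. That cyclobutyl group is a saturated ring of four carbon atoms, joined to the chain through one ring carbon. Everything else in the two reactants is the same: an open chain of seven carbon atoms, in the sequence C1, C2, C6, C3, C5, C11, C9, with double bonds at C2-C6, C3-C5 and C11-C9. C1 is the saturated carbon of the chain and carries H1; C9 is the methylene end. In both reactions H1-C1 breaks and H1-C9 forms, so that H1 passes from one end of the chain to the other. In the same step C1-C2, C6-C3 and C5-C11 each rise to a double bond, while C2-C6, C3-C5 and C11-C9 each drop to a single bond. The changed group stands directly on a reacting atom, the one whose bond to H1 breaks. Each product is again an open chain with three double bonds, now ending in a methyl group at C9, with the changed group on the doubly bonded C1.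

The barriers are given in electronic energy, all of them at B3LYP-D3(BJ)/def2-SVP; the zero of both barriers is the reactant at its lowest located minimum; which barrier is the lower is said only for gaps over 1.0 kcal/mol; both media use one set of geometries, optimised in the gas phase. In the gas phase the barrier is 17.5 kcal/mol for the ethoxycarbonyl member and 20.7 kcal/mol for the cyclobutyl member; the gap is 3.2 kcal/mol, and the lower barrier is the ethoxycarbonyl member's. The ethoxycarbonyl member comes to a barrier of 17.8 kcal/mol in a conductor-like polarizable continuum model of toluene, the cyclobutyl member to one of 21.1 kcal/mol: the two lie 3.3 kcal/mol apart, and the ethoxycarbonyl member has the lower barrier. The ethoxycarbonyl member's barrier moves by +0.3 kcal/mol from the gas phase to the conductor-like model of toluene, the cyclobutyl member's by +0.4 kcal/mol; the cyclobutyl member's barrier less the ethoxycarbonyl member's makes a gap of +3.2 kcal/mol before the change and of +3.3 kcal/mol after, a move of 0.1 kcal/mol. Across 164 counted pairs of 66 reactions in this class, a barrier's move has a median size of 0.3 kcal/mol, a gap's move one of 0.1 kcal/mol, and eight of ten gaps move by no more than 0.3 kcal/mol; counted over the 102 pairs whose gap is called in the gas phase: the same order in the conductor-like model of toluene in 98, the other order in none, too close to call in 4; this pair is one of those counted. When a further pair of the class is taken up, the gap in the conductor-like model of toluene is estimated as the gap in the gas phase, plus or minus 0.3 kcal/mol in eight cases of ten; against a gap's 0.1 kcal/mol, a barrier's own median move is 0.3 kcal/mol: twice as much or more; these numbers are on the change of medium alone, not on how true the continuum model is. With 0.1 kcal/mol, the move of this pair's gap lies within the allowance of 0.3 kcal/mol; the order of the two holds, with the ethoxycarbonyl member the lower in the gas phase as in the conductor-like model of toluene.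

How often such an estimate holds was counted on some computed cases of the class; for further cases it may hold less often.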